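`CO[CH3:9].[O:8]=[CH2:1]`

The bonds that have to be made and broken lie among the named atoms C9, C1, O8 and H9 of `CO[CH3:9].[O:8]=[CH2:1]>>CO[CH2:9][CH2:1][OH:8]`. Steps of two public data sets, computed anew, with the same pattern of forming, breaking and order-changing bonds between the same elements make up its class.

Which molecules meet here? The two reactants are dimethyl ether, `COC`, and formaldehyde, `C=O`. Both are neutral as drawn, with no formal charge on any atom, and neither contains a ring.

What sits at each reacting atom? C9 is one of the two methyl carbons of the ether: it bears the ether oxygen, H9 and two further hydrogens. The ether oxygen links C9 to the second methyl group, which carries no label and takes no part in the change. C1 is the carbonyl carbon of formaldehyde, and it bears two hydrogens and a double bond to O8. O8 is the terminal oxygen and bears nothing except that double bond.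

Which bonds change? Two bonds form, C9-C1 and O8-H9. One bond breaks, C9-H9. C1-O8 drops to a single bond. The hydrogen H9 passes from C9 to O8 in the same step.

How are the reacting atoms arranged at the saddle point? There C9, C1, O8 and H9 form a ring of four atoms.

What is new in the product? The product `CO[CH2:9][CH2:1][OH:8]` is an open chain with the new C9-C1 bond between the former methyl carbon and the former carbonyl carbon. C9 now bears C1 in place of H9, and O8 now bears the former H9 as a hydroxyl group on C1.

Counted from the separated molecules: electronic energies, gas phase, geometries from B3LYP-D3(BJ)/def2-SVP throughout. From M06-2X/def2-TZVP to ωB97M-V/def2-TZVP this step's barrier goes from 74.5 kcal/mol to 75.6 kcal/mol: by +1.1 kcal/mol. Eight of ten of the 89 steps of its class computed alike show a move between -0.9 kcal/mol and +1.2 kcal/mol, with a median of +0.6 kcal/mol: this step lies inside that span. In eight of ten or more of these steps the class's median, added to the barrier at M06-2X/def2-TZVP, gave the barrier at ωB97M-V/def2-TZVP to within 1.5 kcal/mol: on a next step of the class computed alike allow for that much. On this step itself 74.5 kcal/mol with the median added gives 75.1 kcal/mol, 0.5 kcal/mol from the 75.6 kcal/mol at ωB97M-V/def2-TZVP: within that allowance; taken as it is, the barrier at M06-2X/def2-TZVP misses that at ωB97M-V/def2-TZVP by 1.1 kcal/mol; this step is one of the 89 steps counted.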